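Student: Can you take me through this step, bond by bond, and tell me how high the climb is?

Tutor: Gladly, and we will take it slowly. Start with the bonds that have to be made and broken in `Clc1cccc([C:3]2=[CH:1][C@H:7]3[CH:4]=[CH:8][C@@H:9]2[CH2:10][CH2:2]3)c1>>Clc1cccc(-[c:3]2[cH:1][cH:7][cH:4][cH:8][cH:9]2)c1.[CH2:10]=[CH2:2]`: C7-C2 and C9-C10 have to break, and no bond between two unjoined atoms has to be made. Throughout, bond orders are Wiberg bond orders in the IAO basis.

Now read the reactant with the drawing beside you. C7 and C9 are the two bridgeheads, and three bridges of two carbons each join them. One bridge runs through C1 and C3, with the double bond C1-C3 and the chlorophenyl group on C3. Another bridge runs through C4 and C8, with the double bond C8-C4. The remaining bridge, C2 and C10, is saturated. The two unsaturated bridges and the two bridgeheads make up a six-membered ring, and that ring carries the chlorophenyl group.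

With C7-C2 and C9-C10 broken, C2 and C10 leave as one molecule, and C10-C2 rises to a double bond. In the six-membered ring, C7-C1, C7-C4, C3-C9 and C9-C8 gain double-bond character, and C1-C3 and C8-C4, drawn double in the reactant, become ring bonds of the arene. The step drawn here, read from left to right, is a retro-Diels-Alder loss of an alkene from a bicyclooctadiene to an arene.

That leaves three things open. How high is the climb? Where along the path does the transition state lie? And do C7-C2 and C9-C10 change together, or one after the other?

For the energies, one convention holds: energies are given in electronic energy at B3LYP-D3(BJ)/def2-SVP in the gas phase, unless something else is named, and a barrier is counted from the minimum at the reactant end of the path. Now follow the path, and at each point you stop, read the same two breaking bonds and their bond orders. Here is the molecule at the opening of the stretch: at 3% of the stretch of the path in which the bonds change the electronic energy at B3LYP-D3(BJ)/def2-SVP in the gas phase is 6.9 kcal/mol above the minimum at the reactant end of the path, with C7-C2 at 1.72 Å (bond order 0.89), C9-C10 at 1.70 Å (0.89).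

Next, look for the top of the climb. The transition state lies at 44% of the stretch of the path in which the bonds change. Judged by how far the bond changes have come, the transition state is central. This saddle point carries a barrier in electronic energy above the minimum at the reactant end of the path at B3LYP-D3(BJ)/def2-SVP in the gas phase that comes to 29.4 kcal/mol. Beside it, the calculation has a barrier in electronic energy above the minimum at the reactant end of the path at ωB97M-V/def2-TZVP//B3LYP-D3(BJ)/def2-SVP in the gas phase that comes to 35.5 kcal/mol.

Then comes the matter of sequence, and for that you set the two breaking bonds against each other. As for the sequence, along the path C7-C2 and C9-C10 change together. At the transition state, C7-C2 and C9-C10 are about equally far along. Each bond can also be placed on its own: C7-C2 is half changed at 44% of the stretch of the path in which the bonds change, and C9-C10 is half changed at 45% of that stretch. Seen whole, the path has a single stage.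

Now turn to the product side of the saddle point, and look again at the same two distances and their bond orders. There, at 77% of the stretch of the path in which the bonds change the electronic energy at B3LYP-D3(BJ)/def2-SVP in the gas phase is 18.1 kcal/mol above the minimum at the reactant end of the path, with C7-C2 at 2.43 Å (bond order 0.12), C9-C10 at 2.41 Å (0.13). At 77% of that stretch the path is not yet at its end: the energy there lies 23.3 kcal/mol above the minimum at the product end of the path. Across the whole step the calculation has a reaction energy of -5.2 kcal/mol in electronic energy between the minima at the two ends of the path at B3LYP-D3(BJ)/def2-SVP in the gas phase.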